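`Clc1cccc([C@@:1]23[CH:3]=[CH:7][C@@H:8]([CH:2]=[CH:5]2)[CH2:4][CH2:11]3)c1`

A chlorophenyl group sits on C1, with its chlorine meta to the ring carbon bonded to C1, and a single hydrogen sits on C8; these two carbons are the bridgeheads of the reactant, and the step as drawn is `Clc1cccc([C@@:1]23[CH:3]=[CH:7][C@@H:8]([CH:2]=[CH:5]2)[CH2:4][CH2:11]3)c1>>Clc1cccc(-[c:1]2[cH:3][cH:7][cH:8][cH:2][cH:5]2)c1.[CH2:4]=[CH2:11]`. As drawn, from left to right, this step is a retro-Diels-Alder loss of an alkene from a bicyclooctadiene to an arene.

Three bridges run between C1 and C8. One goes through C3 and C7, which share a double bond. A second goes through C5 and C2, which share the other double bond. Each of these four alkene carbons bears one hydrogen and no other group. The third bridge is saturated: C11 is attached to C1, C4 is attached to C8, and both are methylene groups joined by the single bond C4-C11. C1 therefore bears four carbons and no hydrogen: the aryl carbon, C3, C5 and C11. C8 bears C7, C2, C4 and its hydrogen. C1, C3, C7, C8, C2 and C5 make up a ring of six carbons in the reactant, held across by the saturated bridge.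

Two bonds break, C1-C11 and C8-C4, and these are the two that tie the saturated bridge to the bridgeheads. No bond forms between atoms that were apart. C4-C11 rises to a double bond, and C4 and C11 leave as ethene. C1-C3, C1-C5, C7-C8 and C8-C2 gain double-bond character. C3-C7 and C2-C5, drawn double in the reactant, become bonds of a new benzene ring. That ring keeps the chlorophenyl group on C1 and has one hydrogen on each of its other five carbons. The chlorine and its ring stay as drawn.

The geometries come from B3LYP-D3(BJ)/def2-SVP; the barriers, electronic energies in the gas phase, count from the reactant at its lowest located minimum. -2.4 kcal/mol: by so much this step's barrier moves from B3LYP-D3(BJ)/def2-SVP, 26.5 kcal/mol, to B3LYP-D3(BJ)/def2-TZVP, 24.1 kcal/mol. In its class, 78 steps computed alike, the same change comes to -2.5 kcal/mol in the median and to between -2.8 kcal/mol and -2.1 kcal/mol in eight of ten: this step lies inside that span. What to allow for on a next step of this class computed alike: 0.4 kcal/mol around the barrier at B3LYP-D3(BJ)/def2-SVP with the class's median added, as in eight of ten or more of these steps. For this step too the sum came within the allowance: 24.0 kcal/mol, 0.1 kcal/mol from its barrier at B3LYP-D3(BJ)/def2-TZVP. With the geometries unchanged, a better level, ωB97M-V/def2-TZVP, gives this step a barrier of 33.9 kcal/mol.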